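`c1ccc([C:9]2=[C:7](C3OCCO3)[C:3](=[O:10])[C:5](=[O:2])[O:8]2)cc1>>[O+:2]#[C-:5].c1ccc([C:9](=[O:8])[C:7](C2OCCO2)=[C:3]=[O:10])cc1`

`COC[C:7]1=[C:9](c2ccccc2)[O:8][C:5](=[O:2])[C:3]1=[O:10]>>COC[C:7]([C:9](c1ccccc1)=[O:8])=[C:3]=[O:10].[C-:5]#[O+:2]`

The pair shown is made of two reactions of a single class: from left to right as drawn, a loss of carbon monoxide from a furan-2,3-dione to an alpha-oxoketene each time.

The 1,3-dioxolan-2-yl member and the methoxymethyl member share one reacting core. On the left-hand side of each stands a single molecule with a five-membered ring of O8, C5, C3, C7 and C9: C5 carries O2 as a carbonyl oxygen, C3 carries O10 in the same way, C7 and C9 are joined by a double bond, and C9 bears a phenyl ring. On the right-hand side of each stand two molecules: carbon monoxide, made of C5 and O2, and an open-chain alpha-oxoketene holding all the other atoms. In both members O8-C5 breaks and C5-C3 breaks, and the ring is gone. No pair of atoms is bonded on the right-hand side that is unbonded on the left-hand side. O8-C9 rises to a double bond, the ketone of the right-hand side. C3-C7 rises to a double bond, the ketene unit. C7-C9 drops to a single bond. C5-O2 rises to the triple bond of carbon monoxide. The one group that is changed stands on C7: in the 1,3-dioxolan-2-yl member it is a saturated five-membered ring, joined through the carbon between its two oxygens, and in the methoxymethyl member it is an open chain, joined through its methylene carbon. On both sides of each reaction the group sits on C7, an atom whose bonds change, and C7 is bonded to C3 and C9.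

For both members the reaction energy is taken between the separate, relaxed molecules of the two sides, right-hand side less left-hand side; lower means further towards the negative; at 1.0 kcal/mol or less apart, two reaction energies are too close to call; the same structures, those optimised at B3LYP-D3(BJ)/def2-SVP, are used at both levels; gas phase and electronic energy are common to the four reaction energies.

Taken at B3LYP-D3(BJ)/def2-SVP, the reaction energy is 23.4 kcal/mol in the 1,3-dioxolan-2-yl member's case and 25.5 kcal/mol in the methoxymethyl member's: a difference of 2.1 kcal/mol, and the 1,3-dioxolan-2-yl member lies lower.

At ωB97M-V/def2-TZVP the reaction energy of the 1,3-dioxolan-2-yl member is 15.3 kcal/mol and that of the methoxymethyl member 16.6 kcal/mol; the 1,3-dioxolan-2-yl member's reaction energy is the lower of the two, by 1.3 kcal/mol.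

The difference, the methoxymethyl member's reaction energy less the 1,3-dioxolan-2-yl member's, is what a formal exchange would cost or give: the methoxymethyl member's reaction forwards together with the 1,3-dioxolan-2-yl member's backwards.

Between B3LYP-D3(BJ)/def2-SVP and ωB97M-V/def2-TZVP the shifts in reaction energy are -8.1 kcal/mol for the 1,3-dioxolan-2-yl member, -8.9 kcal/mol for the methoxymethyl member: the difference goes from +2.1 kcal/mol to +1.3 kcal/mol, a change of 0.8 kcal/mol.

The count for this class covers 345 pairs built from 238 reactions: the median shift of a reaction energy is 8.0 kcal/mol in size, the median change of a difference 0.5 kcal/mol; eight in ten differences change by 1.8 kcal/mol or less; a lower member can be named at B3LYP-D3(BJ)/def2-SVP in 200 pairs: at ωB97M-V/def2-TZVP the same member is lower in 177, the other in none, and the call is too close in 23; this pair was itself counted.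

Given a further pair from this class, the difference at ωB97M-V/def2-TZVP can be put equal to the one at B3LYP-D3(BJ)/def2-SVP, a rule that is off by 1.8 kcal/mol or less eight times out of ten; in 177 of the 200 ranked pairs the lower member stays the same; single reaction energies are shifted at least twice as much, 8.0 kcal/mol against 0.5 kcal/mol in the median; the 1.8 kcal/mol reflects how the differences scatter, not how accurate either level is.

This pair's own difference changes by 0.8 kcal/mol between the two settings, within the rule's 1.8 kcal/mol; at B3LYP-D3(BJ)/def2-SVP as at ωB97M-V/def2-TZVP, the lower reaction energy belongs to the 1,3-dioxolan-2-yl member.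

How often such an estimate holds was counted on some computed cases of the class; for further cases it may hold less often.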